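Look at the board, where the step stands as `FC(F)(F)[C:3]1=[CH:6][CH:7]=[CH:8][C@H:2]1[SiH3:4]>>FC(F)(F)[C:3]1=[CH:2][C@H:8]([SiH3:4])[CH:7]=[CH:6]1`. What sits on the reacting atoms? On C2 you find a silyl group, with Si4 as its silicon, and one hydrogen. Next to C2 on one side stands C3, which carries the trifluoromethyl group; next to it on the other side stands C8, which bears one hydrogen.

The step drawn here, read from left to right, is a [1,5]-sigmatropic shift of a silyl group around a cyclopentadiene ring.

What is the reactant, then? It is a five-membered carbon ring with two double bonds, C6-C3 and C8-C7, joined by the single bond C7-C6. C2 is the one saturated carbon of the ring, and it is a stereocentre as drawn. C6 and C7 each carry one hydrogen.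

Which bonds change? Si4-C2 breaks and Si4-C8 forms, and the silyl group ends up on the neighbouring ring carbon. In the same step C2-C3 rises to a double bond and C7-C6 rises to a double bond. C8-C7 drops to a single bond, and C6-C3 drops to a single bond. All five ring carbons are touched by these changes.

What is new in the product? C8 now bears the silyl group beside its own hydrogen and is the saturated ring carbon, a stereocentre as drawn. C2 keeps its hydrogen and now bears a double bond. In the reactant the silicon-bearing carbon was a neighbour of C3; in the product C2 stands between C3 and the silicon-bearing carbon.

Barriers from the reactant at its lowest located minimum, in electronic energy, in the gas phase, on geometries optimised at B3LYP-D3(BJ)/def2-SVP. +1.1 kcal/mol: by so much this step's barrier moves from M06-2X/def2-TZVP, 11.3 kcal/mol, to ωB97M-V/def2-TZVP, 12.4 kcal/mol. In its class, 212 steps computed alike, the same change comes to +1.0 kcal/mol in the median and to between +0.7 kcal/mol and +1.1 kcal/mol in eight of ten: this step lies at the upper edge of that span. In eight of ten or more of these steps the class's median, added to the barrier at M06-2X/def2-TZVP, gave the barrier at ωB97M-V/def2-TZVP to within 0.3 kcal/mol: on a next step of the class computed alike allow for that much. On this step itself 11.3 kcal/mol with the median added gives 12.3 kcal/mol, 0.1 kcal/mol from the 12.4 kcal/mol at ωB97M-V/def2-TZVP: within that allowance.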